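`[CH:8]#[N+:2][NH-:7].C[C:5]#[C:1]C1CCC1`

Question: trace the step below along its path and state the height of its barrier.

Answer: the ring in which the bonds change has five atoms, C8, N2, N7, C5 and C1. The reaction as drawn is `[CH:8]#[N+:2][NH-:7].C[C:5]#[C:1]C1CCC1>>C[c:5]1[nH:7][n:2][cH:8][c:1]1C1CCC1`. The step drawn here, read from left to right, is a 1,3-dipolar cycloaddition of a nitrile imine to an alkyne.

On the left, `[CH:8]#[N+:2][NH-:7]` is a chain of three heavy atoms: C8 carries one hydrogen and is drawn with a triple bond to N2, N2 bears the formal positive charge, and N7 carries one hydrogen and the formal negative charge. In the alkyne `C[C:5]#[C:1]C1CCC1`, C5 and C1 are joined by the drawn triple bond, C5 carries a methyl group and C1 a cyclobutyl group. Two bonds form: C8-C1 and N7-C5. Read round the ring on the right, C5 carries the methyl group and is bonded to N7, N7 keeps its hydrogen and is bonded to N2, N2 is bonded to C8, C8 keeps its hydrogen and is bonded to C1, and C1 carries the cyclobutyl group and is bonded back to C5.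

Two conventions hold from here on. Unless something else is named, barriers are counted from the complex of the two partners and given in electronic energy, in the gas phase, at B3LYP-D3(BJ)/def2-SVP. By bond order is meant the Wiberg bond order in the IAO basis, by charge the IAO charge. The path has a single stage.

Where does the transition state lie on the stretch in which the bonds change? 20% of the stretch of the path in which the bonds change lies before the transition state. Is the transition state early or late? Judged by how far the bond changes have come at the transition state, 16% on average (under 40% early, over 60% late), the transition state is early; the per cent of the stretch says where it lies on the way, which is another measure. How high does it stand? The calculation gives a barrier of 14.6 kcal/mol at B3LYP-D3(BJ)/def2-SVP in the gas phase, in electronic energy, above the complex of the two partners. Beside it stands a barrier of 16.0 kcal/mol at ωB97M-V/def2-TZVP//B3LYP-D3(BJ)/def2-SVP in the gas phase, in electronic energy, above the complex of the two partners.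

How far apart do C8 and C1 stand, and N7 and C5, once the transition state is crossed? 26% into the stretch of the path in which the bonds change, the electronic energy at B3LYP-D3(BJ)/def2-SVP in the gas phase stands at 14.1 kcal/mol above the complex of the two partners; C8-C1 is 2.20 Å long (bond order 0.32), N7-C5 is 2.42 Å long (0.24). And how do C8-C1 and N7-C5 look towards the close of that stretch? 99% into that stretch the energy stands at -81.7 kcal/mol; C8-C1 is 1.45 Å long (bond order 1.24), N7-C5 is 1.45 Å long (1.17).

The point at 99% of that stretch is not the path's end: its energy stands 18.2 kcal/mol above the minimum at the product end of the path. For the step as a whole, the calculation has a reaction energy of -99.9 kcal/mol at B3LYP-D3(BJ)/def2-SVP in the gas phase, in electronic energy, between the minima at the two ends of the path.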